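Look first at what sits on the reacting atoms in `CO/[CH:6]=[CH:3]/[CH:1]=[CH:7]/C.FC(F)C[CH:9]=[O:2]>>CO[C@H:6]1[CH:3]=[CH:1][C@@H:7](C)[C@@H:9](CC(F)F)[O:2]1`. You see a methoxy group on C6 and a methyl group on C7, the two ends of the diene `C/[CH:7]=[CH:1]/[CH:3]=[CH:6]/OC`. In the aldehyde `[O:2]=[CH:9]CC(F)F`, C9 and O2 are the carbonyl pair, and C9 carries a methylene carbon that bears the difluoromethyl group. Two bonds form, C7-C9 and C6-O2. C9-O2 drops to a single bond, as do C3-C6 and C7-C1, while C1-C3 gains double-bond character. Count round the product: O2, C6, C3, C1, C7 and C9 close a ring of six atoms.

What is changed? The diene stays, and the other member takes the aldehyde `[O:2]=[CH:9]CF`. Where does the change sit? Next to a reacting atom, for the group that differs stands on C9. In the fluoro member the fluorine sits on the carbon bound to C9; in the difluoromethyl member the fluorines sit on the carbon beyond that one.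

What would a forecaster make of this from the structures alone? The forecaster reasoned that a more electron-poor aldehyde would have the lower barrier. It reasoned, mistakenly for this pair, that two fluorines would pull more electron density from the carbonyl carbon than one; that holds at equal distance, but here they sit a carbon further away and probably pull less. It expected the difluoromethyl member to have the lower barrier. It reasoned that a pull passed through a saturated carbon would be weakened, and it guessed a gap to match.

Unless something else is named, an energy here is an electronic energy at ωB97M-V/def2-TZVP on geometries from B3LYP-D3(BJ)/def2-SVP in the gas phase and a barrier is counted from the separated molecules. The blind forecast that the difluoromethyl member would have the lower barrier does not hold: the barrier in electronic energy above the separated molecules at ωB97M-V/def2-TZVP//B3LYP-D3(BJ)/def2-SVP in the gas phase for the difluoromethyl member, 17.3 kcal/mol, is higher than that for the fluoro member, 15.8 kcal/mol. Turning to the size of the gap, the blind forecast of 1.5 kcal/mol for the gap by which the difluoromethyl member would lie below the other, both barriers taken in electronic energy above the separated molecules at ωB97M-V/def2-TZVP//B3LYP-D3(BJ)/def2-SVP in the gas phase, came out 3.0 kcal/mol too large. From one member to the other, the barrier in electronic energy above the separated molecules at ωB97M-V/def2-TZVP//B3LYP-D3(BJ)/def2-SVP in the gas phase of the difluoromethyl member lies 1.5 kcal/mol above that of the fluoro member.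

Now to each member's transition state: bond orders are Wiberg bond orders in the IAO basis and charges are IAO charges, at B3LYP-D3(BJ)/def2-SVP. The group that differs stands on C9. The bond to ask about is C7-C9, and then C6-O2, along with the charges on the four atoms of these two bonds. Set side by side, the two members are about the same in the C7-C9 distance, the C6-O2 distance, the charge on C7, the charge on C6, the charge on C9 and the charge on O2, all at the transition state.

How do the two new bonds compare inside each member? At the transition state of the fluoro member, C7-C9 is further along than C6-O2, and at the transition state of the difluoromethyl member, C6-O2 is less advanced than C7-C9. And where on the path do you find these structures? In the calculation, the transition state is early in both members.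

Where does the step end? Here the reaction energy in electronic energy between the separate, relaxed molecules of the two sides at ωB97M-V/def2-TZVP//B3LYP-D3(BJ)/def2-SVP in the gas phase for the fluoro member, -30.7 kcal/mol, and that for the difluoromethyl member, -30.7 kcal/mol, are about the same.

You can still ask how far the barrier gap hangs on the method. For that, compare the geometry's own energies: the barrier in electronic energy above the separated molecules at B3LYP-D3(BJ)/def2-SVP in the gas phase for the difluoromethyl member, 11.7 kcal/mol, is higher than that for the fluoro member, 10.2 kcal/mol.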